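Start from the drawing: `C/[C:1]([CH3:2])=[C:7](\C1CC1)[CH:8]=[O:9]>>C[C:1](=[CH2:2])/[C:7](C1CC1)=[CH:8]\[OH:9]`. The forecaster thought of a methyl hydrogen crossing to a carbonyl oxygen inside one molecule. As drawn, from left to right, this step is a [1,5] sigmatropic shift of hydrogen from a methyl group, cis to the carbonyl group, to the oxygen of an enone or enal, giving a dienol.

On the drawing, C2 is a methyl carbon on C1, C1 is double-bonded to C7, C7 carries the cyclopropyl ring and C8, and C8 is the aldehyde carbon with O9 on it. H2-C2 breaks and H2-O9 forms. C2-C1 rises to a double bond, C7-C8 rises to a double bond, C1-C7 drops to a single bond and C8-O9 drops to a single bond.

The forecaster judged that the cyclopropyl ring and the second methyl group would neither help nor hinder the hydrogen much. It reasoned that the dienol would be considerably less stable than the conjugated aldehyde, since a carbonyl group would be traded for an enol and an extra alkene. The forecaster concluded that the step would cost energy and that this cost would raise the barrier above that of a balanced shift. It guessed a barrier with that extra cost added in. The forecaster expected the departing H2-C2 bond to be clearly stretched and the forming H2-O9 bond to be still long. The forecaster expected C2 and O9 to share the hydrogen nearly evenly, so the transition state should be central despite the cost of the step.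

Now the energies. Energies are given in electronic energy at ωB97M-V/def2-TZVP//B3LYP-D3(BJ)/def2-SVP in the gas phase and a barrier is counted from the minimum at the reactant end of the path, unless something else is named. From aldehyde to dienol the calculation has a reaction energy of 8.2 kcal/mol at ωB97M-V/def2-TZVP//B3LYP-D3(BJ)/def2-SVP in the gas phase, in electronic energy, between the minima at the two ends of the path. Next comes the climb itself. In the calculation, with the saddle point and the minima on both sides kept as optimised at B3LYP-D3(BJ)/def2-SVP, the barrier in electronic energy above the minimum at the reactant end of the path in the gas phase comes to 26.9 kcal/mol at B3LYP-D3(BJ)/def2-SVP, 30.9 kcal/mol at B3LYP-D3(BJ)/6-31G(d), 32.9 kcal/mol at M06-2X/6-31G(d), 29.9 kcal/mol at M06-2X/def2-TZVP and 30.3 kcal/mol at ωB97M-V/def2-TZVP. The blind forecast of 32.0 kcal/mol for the barrier in electronic energy above the minimum at the reactant end of the path at ωB97M-V/def2-TZVP//B3LYP-D3(BJ)/def2-SVP in the gas phase came out 1.7 kcal/mol too high, which counts as a hit.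

Now the two bonds to H2. The starting aldehyde has an H2-C2 distance of 1.10 Å at the reactant end of the path, and the saddle point has an H2-C2 distance of 1.38 Å at the transition state. The forecast of 1.40 Å for H2-C2 came out 0.02 Å too long, which counts as a hit. On the oxygen side, the dienol has an H2-O9 distance of 0.97 Å at the product end of the path, and the saddle point has an H2-O9 distance of 1.25 Å at the transition state. The forecast of 1.24 Å for H2-O9 came out 0.01 Å too short, which counts as a hit.

How far has each bond come at the top of the climb? By bond order is meant the Wiberg bond order in the IAO basis, by charge the IAO charge, at B3LYP-D3(BJ)/def2-SVP. The two bonds to the moving hydrogen stand as H2-C2 with a bond order of 0.44 at the transition state and H2-O9 with a bond order of 0.41. Along the chain the saddle point has C2-C1 with a bond order of 1.37 and C1-C7 with a bond order of 1.33. At the carbonyl end it has C7-C8 with a bond order of 1.39 and C8-O9 with a bond order of 1.43. H2 carries a charge of 0.16 e on H2 at the reactant end of the path, then a charge of 0.26 e on H2 at the transition state. C2 shows a charge of -0.39 e on C2 at the reactant end of the path, then a charge of -0.46 e on C2 at the transition state. O9 shows a charge of -0.41 e on O9 at the reactant end of the path, then a charge of -0.42 e on O9 at the transition state. H2-C2 has made 55% of its change in bond order, and H2-O9 has made 50% of its change in bond order. On average the two forming and breaking bonds stand at 52% of their change in bond order. The optimised structure also has a synchronicity of 0.96 at the transition state. At the transition state, H2-C2 and H2-O9 are about equally far along. The path runs in one stage. The blind forecast that the transition state would be central holds: the transition state is central.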